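`FC(F)(F)c1cccc([S@H+:6][SiH2-:2])c1`

Two bonds are at stake, S6-H6 and Si2-H6, and the reaction as drawn names both: `FC(F)(F)c1cccc([S@H+:6][SiH2-:2])c1>>FC(F)(F)c1cccc([S:6][SiH3:2])c1`. Read from left to right, S6-H6 breaks and Si2-H6 forms, so H6 changes partner while S6 and Si2 stay joined. On the left, S6 carries the aromatic ring, H6 and Si2, with a formal positive charge on S6 and a formal negative charge on Si2, which also bears two hydrogens of its own. On the right both formal charges are gone: S6 is a neutral sulfur between the ring and silicon, and Si2 carries three hydrogens, the former H6 among them. The trifluoromethyl group stands meta to sulfur in both structures, and none of its bonds changes as drawn.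

The step drawn here, read from left to right, is a shift of a hydrogen from sulfur to silicon in the Lewis adduct of a silylene with a single thiol molecule, the second half of the insertion into the S-H bond, computed in the gas phase.

The calculation located the saddle point and the minima on both sides at B3LYP-D3(BJ)/def2-SVP in the gas phase; each further level discussed here is a single point on those geometries. Two questions stand open. How high is the barrier to the passage of H6? And how far does that figure differ from one level to another?

What follows is electronic energy at B3LYP-D3(BJ)/def2-SVP in the gas phase, with each barrier counted from the reactant at its lowest located minimum, wherever nothing else is named.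

The shifts come one level at a time. Beginning with the other basis set, set against B3LYP-D3(BJ)/def2-SVP, B3LYP/6-31G(d)//B3LYP-D3(BJ)/def2-SVP raises the barrier, counted from the reactant at its lowest located minimum, by 1.9 kcal/mol (this shift includes the effect of dropping the dispersion correction); both barriers are in electronic energy in the gas phase. Staying on the basis set of the geometry's own level, the next name brings a different functional: set against B3LYP-D3(BJ)/def2-SVP, PBE0-D3(BJ)/def2-SVP//B3LYP-D3(BJ)/def2-SVP moves the barrier, counted from the reactant at its lowest located minimum, by 0.1 kcal/mol: the two values count as about the same; both barriers are in electronic energy in the gas phase. The last level keeps that basis set as well, with another functional in its name: set against B3LYP-D3(BJ)/def2-SVP, ωB97X-D/def2-SVP//B3LYP-D3(BJ)/def2-SVP raises the barrier, counted from the reactant at its lowest located minimum, by 2.1 kcal/mol; both barriers are in electronic energy in the gas phase.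

The barriers themselves come next, in the same order of levels, headed by the geometry's own. For the passage of H6 from S6 to Si2, on the geometries optimised at B3LYP-D3(BJ)/def2-SVP, the saddle point's and those of the minima on both sides, the barrier in electronic energy above the reactant at its lowest located minimum in the gas phase comes to 11.6 kcal/mol at B3LYP-D3(BJ)/def2-SVP, 13.5 kcal/mol at B3LYP/6-31G(d), 11.7 kcal/mol at PBE0-D3(BJ)/def2-SVP and 13.7 kcal/mol at ωB97X-D/def2-SVP.

The two ends of the step remain: how far apart do the formally charged reactant and the neutral product lie? The geometry's own level yields a -47.5 kcal/mol reaction energy between the reactant and the product, each at its lowest located minimum, in electronic energy at B3LYP-D3(BJ)/def2-SVP in the gas phase. The level with the other basis set yields a -49.5 kcal/mol reaction energy between the reactant and the product, each at its lowest located minimum, in electronic energy at B3LYP/6-31G(d)//B3LYP-D3(BJ)/def2-SVP in the gas phase. The next level in the order gives a -48.5 kcal/mol reaction energy between the reactant and the product, each at its lowest located minimum, in electronic energy at PBE0-D3(BJ)/def2-SVP//B3LYP-D3(BJ)/def2-SVP in the gas phase. The last level closes the series with a -50.6 kcal/mol reaction energy between the reactant and the product, each at its lowest located minimum, in electronic energy at ωB97X-D/def2-SVP//B3LYP-D3(BJ)/def2-SVP in the gas phase.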